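`COC(=O)[CH:7]=[N+:6]=[N-:9].c1coc([C:3]#[CH:4])n1>>COC(=O)[C@H:7]1[N:6]=[N:9][C:3](c2ncco2)=[CH:4]1`

`[CH2:7]=[N+:6]=[N-:9].c1coc([C:3]#[CH:4])n1>>c1coc([C:3]2=[CH:4][CH2:7][N:6]=[N:9]2)n1`

Each of the two reactions drawn here, read from left to right, is a 1,3-dipolar cycloaddition of a diazo compound to an alkyne.

Both members share the same alkyne and the same three-atom diazo unit. The alkyne is an oxazole ring that bears the triple bond on its carbon between oxygen and nitrogen; C3 is the alkyne carbon bonded to that ring, and C4 is the terminal alkyne carbon, with one hydrogen. In the diazo unit, C7 is bonded to N6, the central nitrogen with a formal positive charge, and N6 to N9, the terminal nitrogen with a formal negative charge. In both reactions two bonds form, C7-C4 and N9-C3, and no bond breaks. C7-N6 drops to a single bond, and C4-C3, a triple bond in the alkyne, stands as a double bond in the product. The one group that is changed sits directly on C7, an atom that gains a bond. In the methoxycarbonyl member, methyl diazoacetate, C7 carries one hydrogen and the methoxycarbonyl group, bonded through its carbonyl carbon; in the hydrogen member, diazomethane, C7 carries two hydrogens. Each product is a ring of five atoms, C7, N6, N9, C3 and C4, with a double bond N6-N9 and a double bond C4-C3; the oxazole ring stays on C3.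

The numbers compared are electronic energies at B3LYP-D3(BJ)/def2-SVP; two barriers that lie 1.0 kcal/mol or less apart count as too close to call; either member's barrier starts from the separated molecules; the energies in both media rest on the geometries optimised in the gas phase.

The barriers in the gas phase are 13.9 kcal/mol for the methoxycarbonyl member and 10.7 kcal/mol for the hydrogen member: the hydrogen member has the lower barrier, by 3.2 kcal/mol.

In a conductor-like polarizable continuum model of acetonitrile one finds a barrier of 14.8 kcal/mol for the methoxycarbonyl member and of 9.8 kcal/mol for the hydrogen member; the gap is 5.0 kcal/mol, and the lower barrier is the hydrogen member's.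

Going from the gas phase to the conductor-like model of acetonitrile, the barrier of the methoxycarbonyl member moves by +0.9 kcal/mol, that of the hydrogen member by -0.9 kcal/mol; with its sign, as the hydrogen member's barrier less the methoxycarbonyl member's, the gap reads -3.2 kcal/mol and then -5.0 kcal/mol: a move of 1.8 kcal/mol.

Across 559 counted pairs of 483 reactions in this class, a barrier's move has a median size of 1.7 kcal/mol, a gap's move one of 0.6 kcal/mol, and eight of ten gaps move by no more than 1.3 kcal/mol; of the 402 pairs with a called gap in the gas phase the order is the same in the conductor-like model of acetonitrile for 356, the other way round for 2 and too close to call for 44; the class's count takes in this pair too.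

When a further pair of the class is taken up, carry the gap over from the gas phase to the conductor-like model of acetonitrile unchanged and allow 1.3 kcal/mol, which covers eight cases of ten; a single barrier is another matter: its median move, 1.7 kcal/mol, is at least twice the gap's, 0.6 kcal/mol; none of these numbers says how accurate the continuum model is.

Here the gap moves by 1.8 kcal/mol, which is beyond the allowance of 1.3 kcal/mol; the order of the two holds, with the hydrogen member the lower in the gas phase as in the conductor-like model of acetonitrile.

How often such an estimate holds was counted on some computed cases of the class; for further cases it may hold less often.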